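What sits at the reacting atoms in this step, and which bonds change between its two sides?

Let us read the groups off the drawing, and here it is: `C[C:9]([CH:6]=[CH2:4])=[CH2:3].O=C1C=CC(=O)[CH:2]=[C:5]1Cl>>C[C:9]1=[CH:6][CH2:4][C@:5]2(Cl)C(=O)C=CC(=O)[C@@H:2]2[CH2:3]1`. The step drawn here, read from left to right, is a Diels-Alder reaction. On the left stand two molecules. The diene `[CH2:4]=[CH:6][C:9](=[CH2:3])C` is a chain of four carbons, C4, C6, C9 and C3, with double bonds C4-C6 and C9-C3; a methyl group sits on the inner carbon C9, a single hydrogen on the inner carbon C6, and both ends, C4 and C3, are methylene groups. The dienophile `O=C1C=CC(=O)[C:5](Cl)=[CH:2]1` is a six-membered ring with two carbonyl groups, and its double bond C5-C2 is the one that reacts. Chlorine sits on C5, hydrogen on C2, and each of these two carbons has a ring carbonyl carbon as its neighbour.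

On the right stands one molecule, `C[C:9]1=[CH:6][CH2:4][C@:5]2(Cl)C(=O)C=CC(=O)[C@@H:2]2[CH2:3]1`, with two six-membered rings that share the bond between C5 and C2. Two bonds form: C4-C5 is a new bond and C3-C2 is a new bond. No bond breaks as drawn. C4-C6 drops to a single bond, C9-C3 drops to a single bond, C5-C2 drops to a single bond, and C6-C9 rises to a double bond. C4 and C3 are now ring methylene groups, and C5 and C2 are drawn with a defined configuration.

Reaction energies are differences between the separate, relaxed molecules of the two sides; the two levels differ in how the energy is computed, not in the structures: the geometries are those of B3LYP-D3(BJ)/def2-SVP; the energies are electronic, in the gas phase. From M06-2X/def2-TZVP to ωB97M-V/def2-TZVP this step's reaction energy goes from -43.3 kcal/mol to -46.6 kcal/mol, a shift of -3.3 kcal/mol. In this class, with 4,069 steps counted, shifts run from -4.1 kcal/mol to -1.8 kcal/mol in eight cases of ten, with a median of -2.7 kcal/mol; among those counted, this step lies inside that span. With a further step of this class in hand, the class's rule gives that step's reaction energy at ωB97M-V/def2-TZVP as the one at M06-2X/def2-TZVP less 2.7 kcal/mol, give or take 1.4 kcal/mol (how far that span reaches from its median); what the margin covers is the shift's spread among the counted steps, not the error of either level. On this step: -43.3 kcal/mol less 2.7 kcal/mol gives -46.0 kcal/mol; at ωB97M-V/def2-TZVP the calculation gives -46.6 kcal/mol; the two values lie 0.6 kcal/mol apart, inside the margin.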